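Notes to self on the fragmentation of `[H]/N=[C:6](/C)[C:3](=C)/[CH:4]=[CH:8]\[OH:9]`. Bookkeeping on the bonds comes at the top: C6-H9 forms, O9-H9 breaks, C6-C3 breaks. Around these, the drawn structures show C8-O9 rising to a double bond, C8-C4 dropping to a single bond, and C3-C4 rising to a double bond. The whole reaction is `[H]/N=[C:6](/C)[C:3](=C)/[CH:4]=[CH:8]\[OH:9]>>[H]/N=[CH:6]/C.C=[C:3]=[CH:4][CH:8]=[O:9]`.

Reading the reactant as drawn: C6 is the imine carbon, carrying a methyl group and joined to C3. C3 also carries a terminal methylene group and is joined to C4. C4 is double-bonded to C8, and C8 bears the hydroxyl group, O9 with H9 on it. Counting round C6, C3, C4, C8, O9, H9 gives the six reacting atoms, and at the transition state they form a ring of six atoms. The hydrogen goes from oxygen across to the imine carbon, and the carbon-carbon link between the imine part and the rest breaks. The products are the imine `[H]/N=[CH:6]/C`, where the former H9 now sits on C6, and `C=C=CC=O`, an aldehyde with a cumulated diene attached.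

Questions to keep open while walking along the path. Where on the path does the transition state lie? Do the three bonds change in separate episodes or in a single one? At the top, how does the breaking of the carbon-carbon link compare with the release of the hydrogen from oxygen? How high is the barrier?

Two conventions are needed from here on. For energies, barriers are counted from the minimum at the reactant end of the path; unless something else is named they are given in electronic energy, in the gas phase, at B3LYP-D3(BJ)/def2-SVP. For anything on how much of a bond is there, the bond orders are of Wiberg's kind, in the IAO basis.

Start at the reactant end of the stretch and look at three things: how close H9 is to C6, whether the hydroxyl group still holds H9, and how long the link from C6 to C3 is. The calculation finds that at 1% of the stretch of the path in which the bonds change the electronic energy at B3LYP-D3(BJ)/def2-SVP in the gas phase is 22.4 kcal/mol above the minimum at the reactant end of the path, with C6-H9 at 1.94 Å (bond order 0.04), O9-H9 at 0.98 Å (0.79), C6-C3 at 1.76 Å (0.86).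

Next, look at the top of the profile and check the same three distances and bond orders again, paying attention to where H9 sits between O9 and C6. As for the location, the transition state comes at 44% of the stretch of the path in which the bonds change. There, at 44% of the stretch of the path in which the bonds change the electronic energy at B3LYP-D3(BJ)/def2-SVP in the gas phase is 65.4 kcal/mol above the minimum at the reactant end of the path, with C6-H9 at 1.28 Å (bond order 0.52), O9-H9 at 1.36 Å (0.31), C6-C3 at 2.09 Å (0.36).

On the character of that saddle point, judged by how far the bond changes have come, the transition state is central. At the transition state, C6-C3 and O9-H9 are about equally far along. On the question of episodes, along the path the bonds change in one stage.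

Individual midpoints, for the record. In the computed profile C6-C3 is half changed at 39% of the stretch of the path in which the bonds change, and O9-H9 is half changed at 41% of that stretch. For the new bond to carbon, C6-H9 is half changed at 43% of that stretch.

That leaves the height of the climb. The path's own level gives a barrier of 65.4 kcal/mol in electronic energy above the minimum at the reactant end of the path at B3LYP-D3(BJ)/def2-SVP in the gas phase. A single-point refinement on the same geometries yields a barrier of 70.7 kcal/mol in electronic energy above the minimum at the reactant end of the path at ωB97M-V/def2-TZVP//B3LYP-D3(BJ)/def2-SVP in the gas phase.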